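I start with the ring as drawn. Both `[CH:1]1=[CH:8][C@@H:9](c2ccncc2)[N:3]=[N:7][CH2:4]1` and `C[C@H:9]1[CH:8]=[CH:1][CH2:4][N:7]=[N:3]1` are six-membered rings, and I walk round them: C9, C8, C1, C4, N7, N3. N7 and N3 share a double bond, C8 and C1 share another, and C4 is a methylene carbon. C9 carries the one group that differs: a 4-pyridyl ring in one member, a methyl group in the other. Now the reaction itself: `c1cc([C@@H:9]2[CH:8]=[CH:1][CH2:4][N:7]=[N:3]2)ccn1>>c1cc(/[CH:9]=[CH:8]/[CH:1]=[CH2:4])ccn1.[N:3]#[N:7]`. C9-N3 breaks and C4-N7 breaks. N7 and N3 leave as dinitrogen. C9-C8 rises to a double bond, C1-C4 rises to a double bond, N3-N7 rises to a triple bond, and C8-C1 drops to a single bond. The changed group therefore sits directly on an atom that loses a bond. I commit to that as my starting point.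

What should such a group do there? The forecaster pictured a p orbital emerging at C9 as C9-N3 stretches. The forecaster thought a methyl group would give that orbital only weak stabilization. The forecaster expected a 4-pyridyl ring to conjugate with it. It reasoned that the conjugation present in the product would already help at the transition state. The forecaster concluded that the 4-pyridyl member would have the lower barrier. It guessed a size for the gap as well.

What follows is electronic energy at ωB97M-V/def2-TZVP on geometries from B3LYP-D3(BJ)/def2-SVP in the gas phase wherever nothing else is named, with each barrier counted from the reactant at its lowest located minimum. The blind forecast that the 4-pyridyl member would have the lower barrier holds: the barrier in electronic energy above the reactant at its lowest located minimum at ωB97M-V/def2-TZVP//B3LYP-D3(BJ)/def2-SVP in the gas phase for the 4-pyridyl member, 10.1 kcal/mol, is lower than that for the methyl member, 11.8 kcal/mol. On the size of the difference, the blind forecast of 2.5 kcal/mol for the gap by which the 4-pyridyl member would lie below the other, both barriers taken in electronic energy above the reactant at its lowest located minimum at ωB97M-V/def2-TZVP//B3LYP-D3(BJ)/def2-SVP in the gas phase, came out 0.8 kcal/mol too large, which counts as a hit. The barrier in electronic energy above the reactant at its lowest located minimum at ωB97M-V/def2-TZVP//B3LYP-D3(BJ)/def2-SVP in the gas phase of the 4-pyridyl member lies 1.7 kcal/mol below that of the methyl member.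

Now I open up each transition state. Bond orders are Wiberg bond orders in the IAO basis, at B3LYP-D3(BJ)/def2-SVP. Where on the path do they stand? The transition state is early in both members.

The bond on the changed carbon is C9-N3, and I take it next, along with the mean of the two breaking bonds. The two members are about the same in the mean share of their change in bond order that the two breaking bonds have made and the share of its change in bond order that C9-N3 has made, all at the transition state. I stay with the methyl member for a moment and set its two breaking bonds against each other. At the transition state of the methyl member, C9-N3 and C4-N7 are about equally far along.

The other breaking bond is C4-N7, on the methylene carbon. The share of its change in bond order that C4-N7 has made at the transition state of the 4-pyridyl member, 25%, is smaller than that at the transition state of the methyl member, 36%. How evenly do the two breaking bonds change in each member? The synchronicity at the transition state of the methyl member, 0.96, is larger than that at the transition state of the 4-pyridyl member, 0.74.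

Where does the step end? The reaction energy in electronic energy between the separate, relaxed molecules of the two sides at ωB97M-V/def2-TZVP//B3LYP-D3(BJ)/def2-SVP in the gas phase for the 4-pyridyl member, -40.3 kcal/mol, is lower than that for the methyl member, -37.0 kcal/mol.

I also check the level used for the geometries, which gives its own pair of barriers. The barrier in electronic energy above the reactant at its lowest located minimum at B3LYP-D3(BJ)/def2-SVP in the gas phase for the methyl member, 8.4 kcal/mol, is higher than that for the 4-pyridyl member, 5.9 kcal/mol.

How does the share of C4-N7 at the transition state go with the barrier?

In this pair the lower barrier in electronic energy above the reactant at its lowest located minimum at ωB97M-V/def2-TZVP//B3LYP-D3(BJ)/def2-SVP in the gas phase goes with the smaller share of its change in bond order that C4-N7 has made at the transition state.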